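What the forecaster had in front of it: the two structures, the list of bonds that change, the level, the medium and what was asked. It had no number of the calculation. The reaction as drawn is `O=[C:4](O)[CH2:2][CH:5]=[N+:6]=[N-:7]>>O=[C:4](O)/[N:7]=[N:6]\[CH:5]=[CH2:2]`.

Reading the labels, C4 is the carboxyl carbon, and on the left it is bonded to the methylene carbon C2. C2 is bonded to C5, and C5 carries the diazo group, with N6 in the middle and N7 at the end. On the right C4 sits on N7, and the chain runs from N7 through N6 and C5 to a terminal C2. So C4-C2 breaks, C4-N7 forms, C5-C2 rises to a double bond and C5-N6 drops to a single bond. At the transition state the reacting atoms C4, C2, C5, N6 and N7 form a ring of five atoms.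

The forecaster reasoned that the carboxyl carbon was electrophilic and that the terminal diazo nitrogen carried negative charge, so polarity should help. It reasoned that the carbonyl oxygen lone pairs could ease the passage of the migrating group. It argued that a carbon-carbon sigma bond still had to be cleaved and that the diazo fragment had to reorganise its pi system. From that weighing the forecaster inferred a value for the barrier. The forecaster pictured the migrating carbon roughly equidistant from its origin and its destination in the five-membered arrangement. It expected C4-C2 to be stretched and C4-N7 to be still long, and it concluded that the transition state would be central.

Now to the calculation. What follows is electronic energy at ωB97M-V/def2-TZVP on geometries from B3LYP-D3(BJ)/def2-SVP in the gas phase wherever nothing else is named, with each barrier counted from the minimum at the reactant end of the path. The path has a single stage. Next, the height of the climb. With the saddle point and the minima on both sides kept as optimised at B3LYP-D3(BJ)/def2-SVP, the barrier in electronic energy above the minimum at the reactant end of the path in the gas phase comes to 58.6 kcal/mol at B3LYP-D3(BJ)/def2-SVP, 62.2 kcal/mol at M06-2X/def2-TZVP and 60.0 kcal/mol at ωB97M-V/def2-TZVP. The blind forecast of 39.0 kcal/mol for the barrier in electronic energy above the minimum at the reactant end of the path at ωB97M-V/def2-TZVP//B3LYP-D3(BJ)/def2-SVP in the gas phase was 21.0 kcal/mol too low. Across the whole step the calculation has an 18.6 kcal/mol reaction energy in electronic energy between the minima at the two ends of the path at ωB97M-V/def2-TZVP//B3LYP-D3(BJ)/def2-SVP in the gas phase.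

On to the geometry. The old carbon-carbon link measures a C4-C2 distance of 1.54 Å at the reactant end of the path. Next comes a C4-C2 distance of 2.07 Å at the transition state. The forecast of 2.10 Å for C4-C2 was 0.03 Å too long, which counts as a hit. On the nitrogen side the optimised geometry has a C4-N7 distance of 2.08 Å. The forecast of 2.20 Å for C4-N7 was 0.12 Å too long, which counts as a hit. C4 and N7 then settle at a C4-N7 distance of 1.44 Å at the product end of the path.

The motion across the top of the barrier comes with a single imaginary frequency of 673i cm-1. Of the stretching of the two forming and breaking bonds in the imaginary mode, C4-N7 makes up 44%, while of the stretching of the two forming and breaking bonds in the imaginary mode, C4-C2 makes up 56%.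

Now, how far have the bonds come? By bond order is meant the Wiberg bond order in the IAO basis, by charge the IAO charge, at B3LYP-D3(BJ)/def2-SVP. The pair at C4 stands at a C4-N7 bond order of 0.39 at the transition state and a C4-C2 bond order of 0.43. The chain from C2 through C5 and N6 to N7 carries a C5-C2 bond order of 1.39, a C5-N6 bond order of 1.30 and an N7-N6 bond order of 2.09. C4-N7 has made 38% of its change in bond order, and C4-C2 has made 54% of its change in bond order. On average the two forming and breaking bonds stand at 46% of their change in bond order. The blind forecast that the transition state would be central holds: this is a central transition state.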